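The bonds to be made and broken stand in `OC/[CH:1]=[CH:7]\[CH2:2][O:8][CH:9]=[CH2:3]>>OC[C@H:1]([CH2:3][CH:9]=[O:8])[CH:7]=[CH2:2]`. C3-C1 forms. O8-C2 breaks. The step drawn here, read from left to right, is a Claisen-type [3,3]-sigmatropic rearrangement of an allyl vinyl or allyl aryl ether, sulfide or amine. The reactant is an open-chain ether with a free hydroxyl group: O8 joins the vinyl carbon C9 to the methylene carbon C2. C3 is the terminal methylene of that vinyl group, and C9 carries one hydrogen. C1 and C7 are the two carbons of a cis double bond, with C2 on C7 and a hydroxymethyl group on C1. C9-O8 rises to a double bond, C2-C7 rises to a double bond, C3-C9 drops to a single bond and C7-C1 drops to a single bond. The product is an aldehyde with C9 as its carbonyl carbon and C3 as the methylene next to it. C1 is a stereocentre there, bearing one hydrogen, the hydroxymethyl group, C3 and the vinyl group made of C7 and C2. Every structure stays as optimised in the gas phase; a solvent model changes the energy alone; as its zero a barrier has the reactant at its lowest located minimum; one level serves throughout, B3LYP-D3(BJ)/def2-SVP, and the energies are electronic. This step's barrier is 29.0 kcal/mol in the gas phase and 26.9 kcal/mol in a conductor-like polarizable continuum model of acetonitrile, and the shift is -2.1 kcal/mol. Looking at all 2,229 counted steps of this class, a median shift of -1.2 kcal/mol is found, and a span of -2.1 kcal/mol to -0.2 kcal/mol for eight of ten; this step, itself counted, lies at the lower edge of that span. Should a further step of the class come up, the class's rule gives that step's barrier in the conductor-like model of acetonitrile as the one in the gas phase less 1.2 kcal/mol, in most cases within 1.0 kcal/mol, the span's greatest distance from the median; the margin speaks of the shift alone and leaves open whether the continuum model is right; the margin of this class is larger than half of its median shift (1.0 kcal/mol against 1.2 kcal/mol): in eight of ten counted steps the barrier shifts the same way, by -2.1 kcal/mol at one end and -0.2 kcal/mol at the other. On the present step 29.0 kcal/mol less 1.2 kcal/mol comes out at 27.8 kcal/mol; in the conductor-like model of acetonitrile the calculation finds 26.9 kcal/mol, and that leaves 0.9 kcal/mol, inside the margin; with nothing taken off the gap would be 2.1 kcal/mol.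

How often such an estimate holds was counted on some computed cases of the class; for further cases it may hold less often.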